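Two ketenes, `[O:1]=[C:8]=[CH:6][C:5](=[O:9])c1ccc(Cl)cc1` and `[O:1]=[C:8]=[CH:6][C:5](=[O:9])Br`, meet the same ketone, `C[C:2](=[O:7])C(F)(F)F`. In both ketenes, the ketene carbon C8 is bonded to C6, and C6 is bonded to the carbonyl carbon C5, whose oxygen is O9. The ketone carbon C2 carries a methyl group and a trifluoromethyl group, and its oxygen is O7. Two bonds form, O9-C2 and C8-O7. The drawn product, `C[C@:2]1(C(F)(F)F)[O:7][C:8](=[O:1])[CH:6]=[C:5](c2ccc(Cl)cc2)[O:9]1`, holds a six-membered ring. The one change is the group on C5: a 4-chlorophenyl group in one member and a bromine in the other. C5 itself forms no new bond, but it stands next to O9, one end of the new O9-C2 bond.

The forecaster reasoned that closing onto C2 would require an electron-rich O9. The forecaster argued that the 4-chlorophenyl group would donate into the C5 carbonyl and make O9 a better nucleophile. Bromine was expected to pull electron density away from O9 and make the ring closure harder. The forecaster concluded that the 4-chlorophenyl member would have the lower barrier. The forecaster also guessed the size of the gap between the two.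

What follows is electronic energy at ωB97M-V/def2-TZVP on geometries from B3LYP-D3(BJ)/def2-SVP in the gas phase wherever nothing else is named, with each barrier counted from the separated molecules. The blind forecast that the 4-chlorophenyl member would have the lower barrier holds: the barrier in electronic energy above the separated molecules at ωB97M-V/def2-TZVP//B3LYP-D3(BJ)/def2-SVP in the gas phase for the 4-chlorophenyl member, 3.6 kcal/mol, is lower than that for the bromo member, 7.6 kcal/mol. As to the size of the gap, the blind forecast of 2.5 kcal/mol for the gap by which the 4-chlorophenyl member would lie below the other, both barriers taken in electronic energy above the separated molecules at ωB97M-V/def2-TZVP//B3LYP-D3(BJ)/def2-SVP in the gas phase, came out 1.5 kcal/mol too small, which counts as a hit. In the calculation, the barrier in electronic energy above the separated molecules at ωB97M-V/def2-TZVP//B3LYP-D3(BJ)/def2-SVP in the gas phase of the bromo member lies 4.0 kcal/mol above that of the 4-chlorophenyl member. For comparison, the barrier in electronic energy above the separated molecules at B3LYP-D3(BJ)/def2-SVP in the gas phase for the 4-chlorophenyl member, -2.6 kcal/mol, is lower than that for the bromo member, 2.1 kcal/mol.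

The two transition states come next. O9 stands beside C5. The question then goes to O9-C2. O9-C2 at the transition state of the 4-chlorophenyl member, 2.11 Å, is longer than that bond at the transition state of the bromo member, 2.07 Å. Bond orders are Wiberg bond orders in the IAO basis, at B3LYP-D3(BJ)/def2-SVP. On this bond, the share of its change in bond order that O9-C2 has made at the transition state of the 4-chlorophenyl member, 20%, and that at the transition state of the bromo member, 25%, are about the same.

The other new bond closes at the ketene carbon C8. Here, C8-O7 at the transition state of the bromo member, 1.85 Å, is shorter than that bond at the transition state of the 4-chlorophenyl member, 2.08 Å. Its bond order tells of the same contact: the share of its change in bond order that C8-O7 has made at the transition state of the bromo member, 38%, is larger than that at the transition state of the 4-chlorophenyl member, 21%.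

Each member can then be read on its own. At the transition state of the 4-chlorophenyl member, C8-O7 and O9-C2 are about equally far along. For the two distances of the other member, O9-C2 at the transition state of the bromo member, 2.07 Å, is longer than C8-O7, 1.85 Å. On the position of the saddle point along the path, the transition state is early in both members.

The step ends in the ring products, and the reaction energy in electronic energy between the separate, relaxed molecules of the two sides at ωB97M-V/def2-TZVP//B3LYP-D3(BJ)/def2-SVP in the gas phase for the 4-chlorophenyl member, -30.4 kcal/mol, is lower than that for the bromo member, -19.3 kcal/mol.

How does the barrier go with the C8-O7 distance at the transition state?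

In this pair the lower barrier in electronic energy above the separated molecules at ωB97M-V/def2-TZVP//B3LYP-D3(BJ)/def2-SVP in the gas phase goes with the longer C8-O7 distance at the transition state.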